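Let us start with what is on the board. In `Clc1ccc([C:5]#[N+:9][S-:6])cc1` the chlorophenyl ring sits on C5, N9 stands in the middle of the chain, and S6 at its end carries the formal negative charge. In `CC(=O)O[CH:4]=[CH2:3]` the acetoxy group sits on C4 through its oxygen, and C3 is a bare methylene end. So each partner offers two reacting ends, and we can join them in two ways.

We can bring C5 to C4 and S6 to C3: that is the substituted carbon at carbon path, `Clc1ccc([C:5]#[N+:9][S-:6])cc1.CC(=O)O[CH:4]=[CH2:3]>>CC(=O)O[C@@H:4]1[C:5](c2ccc(Cl)cc2)=[N:9][S:6][CH2:3]1`. Here C5-C4 forms and S6-C3 forms. Or we can swap the ends: that is the substituted carbon at sulfur path, `Clc1ccc([C:5]#[N+:9][S-:6])cc1.CC(=O)O[CH:4]=[CH2:3]>>CC(=O)O[C@@H:4]1[S:6][N:9]=[C:5](c2ccc(Cl)cc2)[CH2:3]1`. Here C5-C3 forms and S6-C4 forms. Both paths share the rest of the bookkeeping: C5-N9 drops to a double bond, and C3-C4 drops to a single bond. Each product, `CC(=O)O[C@H]1CSN=C1c1ccc(Cl)cc1` and `CC(=O)O[C@H]1CC(c2ccc(Cl)cc2)=NS1`, is a five-membered ring.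

Which way should the ends pair up? The forecaster reasoned that the oxygen on C4 would donate lone-pair density into the double bond. It reasoned that C3 would then be the nucleophilic end, and that C4 would carry less density. In the forecaster's view, C5 would be the electrophilic end of the other partner and S6 the softer end. The forecaster argued that the best orbital match would pair C5 with C3 and S6 with C4. The aryl-bearing C5 should also approach the bare methylene carbon with greater ease than the carbon with the ester group. The large, soft sulfur should tolerate the substituted carbon. The forecaster expected that the substituted carbon at sulfur path would have the lower barrier. The forecaster thought that the acetoxy group would be a weaker donor than an alkoxy group, and that the sulfur partner would discriminate only mildly. It expected a clear but moderate gap between the two barriers.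

Now for the calculation: the level is ωB97M-V/def2-TZVP//B3LYP-D3(BJ)/def2-SVP in the gas phase and the energies are given in electronic energy, unless something else is named; a barrier is counted from the separated molecules. As for the ordering of the two paths, the blind forecast that the substituted carbon at sulfur path would have the lower barrier holds: the barrier in electronic energy above the separated molecules at ωB97M-V/def2-TZVP//B3LYP-D3(BJ)/def2-SVP in the gas phase on the substituted carbon at carbon path, 10.1 kcal/mol, is higher than that on the substituted carbon at sulfur path, 8.2 kcal/mol. The blind forecast of 2.5 kcal/mol for the gap by which the substituted carbon at sulfur path would lie below the other, both barriers taken in electronic energy above the separated molecules at ωB97M-V/def2-TZVP//B3LYP-D3(BJ)/def2-SVP in the gas phase, came out 0.6 kcal/mol too large, which counts as a hit. With both barriers on the board, the substituted carbon at sulfur path is favoured over the substituted carbon at carbon path, of the paths computed. In the calculation, the barrier in electronic energy above the separated molecules at ωB97M-V/def2-TZVP//B3LYP-D3(BJ)/def2-SVP in the gas phase of the substituted carbon at carbon path lies 1.9 kcal/mol above that of the substituted carbon at sulfur path.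

Now we walk along each path to its transition state and look at the two new bonds. We take the substituted carbon at carbon path, whose saddle point shows 2.26 Å for C5-C4 and 2.65 Å for S6-C3 at the transition state of the substituted carbon at carbon path. By bond order is meant the Wiberg bond order in the IAO basis, at B3LYP-D3(BJ)/def2-SVP. How far have the bonds on this path come? The two forming bonds have made 30% of their change in bond order on average at the transition state of the substituted carbon at carbon path. S6-C3 and C5-C4 are about equally far along at the transition state of the substituted carbon at carbon path, and we note a synchronicity of 1.00 at the transition state of the substituted carbon at carbon path.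

Now we move over to the substituted carbon at sulfur path, where C5 meets C3 and S6 meets C4. Its saddle point shows 2.24 Å for C5-C3 and 2.81 Å for S6-C4 at the transition state of the substituted carbon at sulfur path. The two forming bonds have made 26% of their change in bond order on average, and we note a synchronicity of 0.88 at the transition state of the substituted carbon at sulfur path.

Let us hold the two transition states side by side. For the bond orders, the mean share of their change in bond order that the two forming bonds have made at the transition state of the substituted carbon at sulfur path, 26%, and that at the transition state of the substituted carbon at carbon path, 30%, are about the same. For the balance between the two new bonds, the synchronicity at the transition state of the substituted carbon at sulfur path, 0.88, is smaller than that at the transition state of the substituted carbon at carbon path, 1.00. On the position along the path, the transition state is early in both paths.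

Then we go on to the two rings at the end of each path. Here the reaction energy in electronic energy between the separate, relaxed molecules of the two sides at ωB97M-V/def2-TZVP//B3LYP-D3(BJ)/def2-SVP in the gas phase on the substituted carbon at carbon path, -52.1 kcal/mol, is higher than that on the substituted carbon at sulfur path, -54.7 kcal/mol. These two transition states also carry barriers at the geometry's own level, where the barrier in electronic energy above the separated molecules at B3LYP-D3(BJ)/def2-SVP in the gas phase on the substituted carbon at carbon path, 5.7 kcal/mol, is higher than that on the substituted carbon at sulfur path, 3.5 kcal/mol.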